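Around the reacting atoms of `C[C@@]1(c2ccccc2)C[C@@H:8]2[C:3](=O)[O:5][C@H:1]1[CH:4]=[CH:7]2`, the groups can be read straight off the drawing. C1 carries one hydrogen, the ring oxygen O5, the alkene carbon C4 and a quaternary carbon, and that quaternary carbon holds a methyl group and a phenyl group. C8 carries one hydrogen, the carbonyl carbon C3, the alkene carbon C7 and a methylene carbon. The methylene is bonded to the quaternary carbon, so C1 and C8 are linked by three bridges of two atoms each: the lactone bridge of O5 and C3, the alkene bridge of C4 and C7, and the saturated bridge of the quaternary carbon and the methylene. C4 and C7 each bear one hydrogen. C3 bears its carbonyl oxygen and no hydrogen. The methyl and phenyl groups stand one bond away from C1 and two bonds away from C8.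

The whole change as drawn is `C[C@@]1(c2ccccc2)C[C@@H:8]2[C:3](=O)[O:5][C@H:1]1[CH:4]=[CH:7]2>>O=[C:3]=[O:5].C[C@@]1(c2ccccc2)C[CH:8]=[CH:7][CH:4]=[CH:1]1`. As drawn, from left to right, this step is a retro-Diels-Alder loss of carbon dioxide from the bicyclic adduct of a 2-pyrone and an alkene.

Two bonds break, and they are the two that tie the lactone bridge to the bridgeheads: C8-C3 on the carbonyl side and C1-O5 on the oxygen side. No bond forms between atoms that were unbonded in the starting material. C3, O5 and the carbonyl oxygen leave as `O=[C:3]=[O:5]`, and O5-C3 rises to a double bond. The six-membered carbocycle that remains is `C[C@]1(c2ccccc2)[CH:1]=[CH:4][CH:7]=[CH:8]C1`. In that ring, C8-C7 rises to a double bond and C4-C1 rises to a double bond, while C7-C4 drops to a single bond. The alkene of the bicycle thus becomes the single bond at the middle of a diene that runs from C1 to C8. C1 and C8 each keep their hydrogen. The quaternary carbon and the methylene change none of their bonds as drawn, and the methyl and phenyl groups stay where they are. C1 and C8 are stereocentres in the starting material and alkene carbons in the product, and the quaternary carbon remains a stereocentre.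

Counted from the minimum at the reactant end of the path, the energies are electronic, at B3LYP-D3(BJ)/def2-SVP in the gas phase; how far a bond has come is measured by the share made of its change in Wiberg bond order from end to end of the path. 32.7 kcal/mol up to the saddle point, -9.0 kcal/mol from end to end of the path. The saddle point in numbers: C8-C3 1.79 Å (bond order 0.59) and C1-O5 2.21 Å (bond order 0.26). On the mean the two breaking bonds have come 54% of their way at the saddle point; the 246 steps of its class computed alike show a median of 54%, eight of ten between 53% and 55%: this step lies at that median. Cut in two at their median reaction energy, -9.5 kcal/mol, these steps stand so: the more downhill half has its saddle points at a median of 54%, the other half at 54%: within a point of each other: in this class the two halves do not part; this step is of the less downhill half. Its class beside two others computed alike, in the order of their median reaction energies; each gives that median and the median of how far the bonds have come at the saddle points: a Diels-Alder reaction with an alkyne as the dienophile, 78 steps: -54.9 kcal/mol, 29%; this step's class, 246 steps: -9.5 kcal/mol, 54%; a [1,5]-sigmatropic shift of a silyl group around a cyclopentadiene ring, 218 steps: +1.8 kcal/mol, 51%. In 0 of every 100 steps of this step's class the bond that stands in C8-C3's place is further along at the saddle point than the one in C1-O5's, in 100 the other way round; in 0 the two are level or no call can be made; in this step C1-O5 is the further along. On a next step of this step's class allow for one point to either side of the class's median: eight of ten or more of its steps lie within that. This step's barrier is better taken from ωB97M-V/def2-TZVP, which on the same geometries gives 39.7 kcal/mol.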